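Student: When the azide `N#CC[N:5]=[N+:6]=[N-:1]` adds to the enol ether `C/[CH:7]=[CH:8]\OC`, what happens along the way, and where on the path does the top of the hill sit?

Tutor: Start with the ring of five atoms in which everything takes place: N1, N6 and N5 from the azide, C7 and C8 from the alkene. With labels the step is `N#CC[N:5]=[N+:6]=[N-:1].CO/[CH:8]=[CH:7]\C>>CO[C@H:8]1[N:1]=[N:6][N:5](CC#N)[C@H:7]1C`. N5 is the nitrogen that carries the cyanomethyl group, N6 is the middle nitrogen with the formal positive charge, and N1 is the terminal nitrogen with the formal negative charge. On the other partner, C8 bears the methoxy group and C7 bears the methyl group, and the two substituents stand on the same side of the double bond.

Now read off what must change. N5-C7 forms and N1-C8 forms, two new bonds between nitrogen and carbon, so the five atoms close into the ring of the product `CO[C@H:8]1[N:1]=[N:6][N:5](CC#N)[C@H:7]1C`. C7-C8 drops to a single bond, and N5-N6 drops to a single bond as well. In the drawn product the formal charges are gone, and the methoxy and methyl groups now stand on neighbouring ring carbons.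

That leaves questions which the drawings alone cannot settle. Where on the path does the transition state lie? How long are the two new bonds there? Do the bond changes come in one go or in separate phases? How high is the barrier?

Two conventions are needed to follow the path. On the energies: energies are given in electronic energy at B3LYP-D3(BJ)/def2-SVP in the gas phase, unless something else is named, and a barrier is counted from the complex of the two partners. On the bonds: the bond orders are of Wiberg's kind, in the IAO basis.

Take the question of phases to begin with. According to the calculation, along the path the bonds change in one stage.

Next, go to the top of the energy profile and look at the two gaps that have to close, the one between N5 and C7 and the one between N1 and C8. In the computed path, 41% into the stretch of the path in which the bonds change, the electronic energy at B3LYP-D3(BJ)/def2-SVP in the gas phase stands at 22.3 kcal/mol above the complex of the two partners; N5-C7 is 2.19 Å long (bond order 0.31), N1-C8 is 2.17 Å long (0.34). As for how that position is to be classed, judged by how far the bond changes have come, the transition state is early.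

This point is the saddle, and for the height the path's own level yields a barrier in electronic energy above the complex of the two partners at B3LYP-D3(BJ)/def2-SVP in the gas phase that comes to 22.3 kcal/mol. A single-point energy on the same geometries gives a barrier in electronic energy above the complex of the two partners at ωB97M-V/def2-TZVP//B3LYP-D3(BJ)/def2-SVP in the gas phase that comes to 27.1 kcal/mol.

What remains is the far side of the hill. Look at the same two contacts again near the end of the stretch, where the five-membered ring is taking its final form, and at where the energy stands relative to the starting complex. There, 97% into the stretch of the path in which the bonds change, the electronic energy at B3LYP-D3(BJ)/def2-SVP in the gas phase stands at 11.6 kcal/mol below the complex of the two partners; N5-C7 is 1.62 Å long (bond order 0.88), N1-C8 is 1.59 Å long (0.90).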